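Which bonds change when this palladium complex reacts? Look at the step: `[Pd:4]([Cl:6])(<-[C:1]1N(C=CN1C(C)C)C(C)C)[C@@H:2]([CH2:5]c1c(F)c(ccc1)Cc1ccc2[nH]cc(c(=O)c2c1)C(O)=O)C(OC)=O>>[PdH:4]<-1([Cl:6])(<-[CH:2](C(OC)=O)=[CH:5]1c1c(c(Cc2cc3c(c(C(O)=O)c[nH]c3cc2)=O)ccc1)F)<-[C:1]1N(C=CN1C(C)C)C(C)C`. As drawn, Pd4-H5 forms, and C5-H5 breaks; C5 joins Pd4 as part of the bound alkene. The drawing shows a beta-hydride elimination at palladium. Pd4 holds C2, a carbon that carries a methyl ester, and its neighbour C5 carries a fluorinated aryl ring tied through a methylene bridge to a fused ring system with a carboxylic acid. The ligands of Pd4 at the start include a diisopropyl imidazolylidene carbene and chloride. It is not drawn, but at the start H5 and C5 are already held by Pd4, an agostic contact. The source of the geometries and energies is OrbMol v2, a neural network potential.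

A forecaster was given the kind of step, the drawing and a short note on the start, and no number. The forecaster reasoned that the agostic contact already filled the open site of the metal alkyl, so much of the approach had been paid for and only a short slide of H5 from C5 onto Pd4 remained, through a compact cyclic arrangement, and the barrier had to be small. It took the carbene at C1 for a spectator opposite C2 that still enriched the metal and helped it take up the hydride, while it mistakenly held that chloride opposite the agostic site suited a hydride poorly, though with only a mild penalty; in fact chloride, with its weak trans influence, suits a hydride opposite it well. It judged that the ester on C2 made the forming alkene electron-poor and a good acceptor of electrons from the metal, and that the aryl group on C5 helped stabilise the developing alkene and the partly positive C5, with the ortho fluorine offsetting this a little. Since the product stayed a bound hydride-alkene complex with no ligand lost, it weighed the broken agostic bond against the new metal-hydride bond and the hold of the alkene on the metal, and settled on a mildly uphill step. It pictured a late saddle point, with Pd4-H5 almost at its hydride length and C5-H5 well stretched.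

Now follow H5 along the calculated path. C5-H5 is 1.19 Å at the start and 1.69 Å at the saddle. The guess for C5-H5 at the saddle point, 1.50 Å, came out 0.19 Å too short. Pd4-H5 is 1.56 Å at the saddle and 1.53 Å at the end. The forecast of 1.61 Å for Pd4-H5 at the saddle point lay 0.05 Å too long. Next, watch the carbon pair that becomes the alkene. Pd4-C5 is 2.32 Å at the start and 2.24 Å at the saddle. Pd4-C2 is 2.12 Å at the transition state, against 2.03 Å at the start and 2.21 Å at the end. C2-C5 is 1.49 Å at the start, 1.41 Å in the transition structure and 1.37 Å at the end. Then turn to the other ligands on the metal. Pd4-C1 runs from 2.08 Å at the start to 2.04 Å at the saddle and to 2.00 Å at the end. Pd4-Cl6 is 2.34 Å at the start, 2.40 Å at the saddle point and 2.45 Å at the end. The angle C1-Pd4-H5 moves from 91° in the transition structure to 81° at the end. At the start C2 stands across Pd4 from C1, at the end the former H5 from Cl6, and no rearranged form was calculated. The bound alkene ends with its two groups on opposite sides of the double bond.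

OrbMol v2 approximates ωB97M-V/def2-TZVPD, and a small network trained at this level on similar steps corrected the electronic energies. Here are the energies. The scale is gas-phase electronic energy, from the starting form. The forward step crosses a 4.2 kcal/mol barrier. The barrier rests on a single initial conformer. For the barrier the guess came to 6.0 kcal/mol, 1.8 kcal/mol too high. Counted from the start, the final form is 1.5 kcal/mol higher. On end minus start the forecaster said 3.0 kcal/mol, which is 1.5 kcal/mol too high. Two last points belong with these energies. In one direction, forward or back, the barrier is near the error of the method. The electronic energies contain no zero-point energy, while a hydrogen moves in this step.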